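`o1c(-c2ccccc2)nc(c1C)CCOc1ccc(C[C@@]2([C:7](=O)[O-:8])OC=CC=C2)cc1.[CH3:2][Cl:3]`

We have two bonds on the board, O8-C2 and C2-Cl3, and this is the step they belong to: `o1c(-c2ccccc2)nc(c1C)CCOc1ccc(C[C@@]2([C:7](=O)[O-:8])OC=CC=C2)cc1.[CH3:2][Cl:3]>>O=[C:7]([C@@]1(OC=CC=C1)Cc1ccc(OCCc2c(oc(-c3ccccc3)n2)C)cc1)[O:8][CH3:2].[Cl-:3]`. Reading across, O8-C2 forms and C2-Cl3 breaks. The step is an SN2 attack on an alkyl halide by a carboxylate.

Let us look at what sits on those atoms. O8 is one of the two oxygens on C7, and on the left it carries the formal negative charge. C7 is bonded to a ring carbon. That ring is six-membered, with one oxygen and two carbon-carbon double bonds in it, and the same ring carbon also bears a methylene group tied to a benzene ring. On the other partner, C2 is a methyl carbon with three hydrogens and Cl3. On the right, O8 is bonded to both C7 and C2, and the negative charge sits on Cl3, alone as chloride.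

So we have some questions to write up. How stretched is C2-Cl3 in the transition structure, and how close has O8 come to C2? How do the bond orders at C2 compare? What does C7-O8, right beside the new bond, look like there? Which partner gives up charge? And how high is the step?

Take the reference lengths on each side. The chloromethane has C2-Cl3 of length 1.81 Å in the path's first minimum, and the product has O8-C2 of length 1.45 Å in the path's last minimum. The saddle point shows 2.02 Å for O8-C2 and 2.25 Å for C2-Cl3 at the transition state.

Now we want the bonding, and charges and Wiberg bond orders stem from GFN2-xTB. At the transition state we read an O8-C2 bond order of 0.34 at the saddle point and a C2-Cl3 bond order of 0.53. On the carbon that holds O8, the calculation gives a C7-O8 bond order of 1.41.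

Which way does the charge go? In the computed structure, the substrate has given up charge at the transition state, and the chloromethane has taken up charge at the transition state.

That leaves the height. The source of both geometries and energies is OrbMol v2, which is a neural network potential. For our energies, counting starts at the complex of both partners, in gas-phase electronic energy, except where stated. The step comes out with a 17.3 kcal/mol barrier. The path started from a single initial conformer. The potential approximates ωB97M-V in def2-TZVPD.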